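Exam question: how high is the barrier of the step `[CH2:7]=[NH+:3][CH2-:6].C[C:8]#[C:4]c1ncco1>>C[C:8]1=[C:4](c2ncco2)[CH2:6][NH:3][CH2:7]1`, and how far does that number differ from level to level?

Answer: C8 of the alkyne carries a methyl group, and C4 carries an oxazole ring, joined through the ring carbon that stands between its nitrogen and its oxygen. In the other reactant, N3 bears one hydrogen and a formal positive charge and stands between two methylene ends: C7, drawn double to N3, and C6, which bears the formal negative charge. The drawing pairs C7 with the methyl-bearing C8 and C6 with the oxazole-bearing C4. Two bonds must form, C7-C8 and C6-C4. C7-N3 drops to a single bond, and C8-C4, drawn triple in the alkyne, is drawn double in the product. The product has a ring of five atoms: C8, C4, C6, N3 and C7.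

The step drawn here, read from left to right, is a 1,3-dipolar cycloaddition of an azomethine ylide to an alkyne.

The saddle point, where the reacting atoms form a ring of five atoms, and the minima on both sides were optimised at B3LYP-D3(BJ)/def2-SVP. How high is the barrier at the level of these geometries, and what reaction energy belongs to it? What do two further levels give on the same structures?

To begin with the geometry's own level: here the level is B3LYP-D3(BJ)/def2-SVP in the gas phase, energies are told in electronic energy and a barrier is measured from the complex of the two partners, save where something else is named. The calculation finds a barrier of 9.9 kcal/mol at B3LYP-D3(BJ)/def2-SVP in the gas phase, in electronic energy, above the complex of the two partners. The step comes with a -74.1 kcal/mol reaction energy at B3LYP-D3(BJ)/def2-SVP in the gas phase, in electronic energy, between the minima at the two ends of the path.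

A single point on those structures yields a barrier of 8.1 kcal/mol at B3LYP-D3(BJ)/6-31G(d)//B3LYP-D3(BJ)/def2-SVP in the gas phase, in electronic energy, above the complex of the two partners. For the whole step it yields a -79.4 kcal/mol reaction energy at B3LYP-D3(BJ)/6-31G(d)//B3LYP-D3(BJ)/def2-SVP in the gas phase, in electronic energy, between the minima at the two ends of the path. Set against the geometry's own level, from B3LYP-D3(BJ)/def2-SVP to B3LYP-D3(BJ)/6-31G(d)//B3LYP-D3(BJ)/def2-SVP the barrier, counted from the complex of the two partners, falls by 1.8 kcal/mol; both barriers are in electronic energy in the gas phase.

A further single point on the same structures gives the step a barrier of 10.8 kcal/mol at ωB97X-D/def2-TZVP//B3LYP-D3(BJ)/def2-SVP in the gas phase, in electronic energy, above the complex of the two partners. Its two ends are separated by a -80.1 kcal/mol reaction energy at ωB97X-D/def2-TZVP//B3LYP-D3(BJ)/def2-SVP in the gas phase, in electronic energy, between the minima at the two ends of the path. Set against the geometry's own level once more, from B3LYP-D3(BJ)/def2-SVP to ωB97X-D/def2-TZVP//B3LYP-D3(BJ)/def2-SVP the barrier, counted from the complex of the two partners, moves by 0.9 kcal/mol: the two values count as about the same; both barriers are in electronic energy in the gas phase.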